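The four-membered ring of `CO[C:5]1=[C:8](OC)[C@@H:2](c2ccoc2)[C:1]1=O` holds a carbonyl group at C1, a methoxy group on each of the doubly bonded carbons C5 and C8, and a hydrogen and a furan ring at C2, the carbon next to the carbonyl group. The open-chain product is `CO[C:5](/[C:8](OC)=[CH:2]/c1ccoc1)=[C:1]=O`. The step drawn here, read from left to right, is an electrocyclic ring opening of a cyclobutenone to a vinylketene. The ring bond that is lost joins the carbonyl carbon to the carbon bearing the furan ring: C1-C2 breaks. C1-C5 rises to a double bond, and C1 now bears two double bonds, one to oxygen and one to C5, as the middle carbon of a ketene. C5-C8, the ring double bond, drops to a single bond, and C5 now carries the methoxy group, the ketene double bond and the link to C8. C8-C2 rises to a double bond, a new alkene whose carbons carry the methoxy group on C8 and the hydrogen and furan ring on C2. C2, a stereocentre in the reactant, is a stereocentre no longer. Electronic energies in the gas phase, barriers from the minimum at the reactant end of the path; both levels on geometries from B3LYP-D3(BJ)/def2-SVP. The barrier of this step: 22.8 kcal/mol at B3LYP/def2-SVP; 21.9 kcal/mol at B3LYP-D3(BJ)/def2-SVP; the move, -0.9 kcal/mol. That move has a median of -0.6 kcal/mol in its class (96 steps computed alike) and runs from -1.0 kcal/mol to -0.3 kcal/mol in eight of ten: this step lies inside that span. What carries over to a next step computed alike is the barrier at B3LYP/def2-SVP plus the class's median, with an allowance of 0.4 kcal/mol, as an estimate of the barrier at B3LYP-D3(BJ)/def2-SVP: in the class itself that held for eight of ten or more of the steps. Taken as it is, this step's barrier at B3LYP/def2-SVP misses the one at B3LYP-D3(BJ)/def2-SVP by 0.9 kcal/mol; adding the median gives 22.2 kcal/mol and leaves 0.3 kcal/mol: within the allowance. None of the 96 steps counted is this step.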